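A forecaster saw the structures, the bonds that change, the level and the medium, and saw no number from the calculation. That is what a chemist has when handed a scheme and asked to judge a step before anyone has modelled it. The scheme is `C[C@H]1O[C@H](n2cc([S@@:9]([CH2:4][CH:3]=[CH2:5])=[O:6])c3c(Cl)ncnc32)[C@H](O)[C@@H]1O>>c1(Cl)c2c(cn(c2ncn1)[C@H]1O[C@@H]([C@H]([C@H]1O)O)C)[S:9][O:6][CH2:5][CH:3]=[CH2:4]`. As drawn, the step is a [2,3]-sigmatropic shift of an allyl sulfoxide.

In the reactant, S9 is bonded to O6, to C4 of the allyl chain and to a carbon of the heteroaryl part. That part is a five-membered ring fused to a six-membered ring, with a chlorine on the six-membered ring and a sugar on a ring nitrogen. In the product, O6 is bonded to S9 and to C5. C5-O6 forms and C4-S9 breaks. C5-C3 and S9-O6 fall to single bonds and C3-C4 turns into a double bond.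

The forecaster expected an uphill step because a strong sulfur-oxygen bond with double-bond character would be lost. The forecaster reasoned that the chlorinated, electron-poor ring should stabilise the sulfur as it went toward its divalent state. That should lower the barrier modestly beside a simple alkyl sulfoxide. The forecaster reasoned that an uphill step should give a transition state somewhat like the product. It expected C4-S9 to be well stretched there. It expected C5-O6 to be long there too, and it thought such transition states fairly tight on the oxygen side.

Now for the calculation. Both energies and geometries were produced by OrbMol v2, which is a neural network potential. The scale is gas-phase electronic energy, from the minimum at the start of the path.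

For the overall step, the computation finds a 0.1 kcal/mol reaction energy, from one end of the path to the other. The step carries a barrier of 24.6 kcal/mol. The blind forecast of 20.0 kcal/mol for the barrier lay 4.6 kcal/mol too low. One starting conformer underlies the barrier.

Next, the bonds themselves. Bond orders are Wiberg's, from GFN2-xTB. The saddle point shows C5-O6 with a bond order of 0.39 in the transition structure and C4-S9 with a bond order of 0.32. Beside them stand S9-O6 with a bond order of 1.57, C3-C4 with a bond order of 1.54 and C5-C3 with a bond order of 1.40.

Turning to lengths, the sulfur side has C4-S9 of length 1.84 Å at the path's reactant end and C4-S9 measuring 2.44 Å at the transition state. The forecast of 2.40 Å for C4-S9 lay 0.04 Å too short. On the oxygen side, the computed structures have C5-O6 at 1.43 Å at the product end and C5-O6 measuring 1.96 Å in the transition state. The forecast of 2.05 Å for C5-O6 ended up 0.09 Å too long. The potential was trained to match ωB97M-V/def2-TZVPD. To agree with DFT on steps of this kind, the energy of the saddle point was lowered by three tenths of a kcal/mol.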